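You asked which bonds change in this step and what it costs. Here is the step: `[Pd+:2]<-1<-2(<-[P:5](c3ccccc3)(c3ccccc3)CC[P:3]2(c2ccccc2)c2ccccc2)(<-[CH2:6]=[CH2:4]1)[c:1]1ccccc1-c1nc(Nc2ccc(C)cc2)sc1>>[Pd+:2]<-1<-2(<-[P:5](c3ccccc3)(CC[P:3]2(c2ccccc2)c2ccccc2)c2ccccc2)[CH2:6][CH2:4][c:1]21ccccc2-c1nc(Nc2ccc(cc2)C)sc1`. As drawn, C1-C4 forms, Pd2-C4 breaks, C4-C6 drops from a double to a single bond, Pd2-C6 goes from a dative to a single bond and Pd2-C1 loosens. The drawing shows an insertion of an alkene into a bond between cationic palladium and an aryl carbon. Read the metal first: Pd2 holds the aryl carbon C1 and the ethylene carbons C4 and C6. At the start Pd2 bears bis(diphenylphosphino)ethane. OrbMol v2 (a neural network potential) supplied the geometries and energies. The ring of C1 carries a thiazole on its neighbouring carbon, and that thiazole bears a tolylamino group. The whole carries a single positive charge in all, with no counterion. At the start C1 stands across Pd2 from P3, at the end C6 from P5, and no rearranged form was computed. At the start the alkene already lies in the plane of the other ligands, and the cost of turning it from an upright form is not counted. C1 stays on Pd2 at the end in a looser hold, drawn as an arrow.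

The forecaster saw the drawing, the kind of step, the method and a note on the starting form, but no number. The forecaster began with the square-planar metal, where the chelate held its bite and kept C1 and the alkene side by side, ready to migrate without a costly rotation. The aryl ring, the forecaster reasoned, could swing toward C4 through its π cloud, making its migration easier than an alkyl's, and the positive charge made the alkene a good electron acceptor. The phosphorus opposite C1 seemed to weaken Pd2-C1 and help it move, while the thiazole beside C1 ought to hold the aryl ring roughly perpendicular, the right orientation, at little extra cost. On those reasons the forecaster judged the barrier modest. The step traded a π bond and a metal-alkene hold for a carbon-carbon σ bond, and the forecaster judged it clearly downhill, though less so than for a saturated product, as C1 stayed in side-on contact with the metal in a strained chelate. At the saddle point the forecaster pictured C1, C4 and Pd2 in a three-centre arrangement, with the aryl keeping strong contact and Pd2-C1 stretched only a little.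

Turn now to what the calculation found. C1-C4 runs from 2.72 Å in the first minimum to 2.00 Å at the saddle point and to 1.53 Å in the second minimum. The forecast of 2.00 Å for C1-C4 at the saddle point met the computed value. Pd2-C1 is 2.07 Å in the first minimum and 2.15 Å at the saddle point. On Pd2-C1 at the saddle point the forecaster named 2.12 Å, which is 0.03 Å too short. Now follow the ethylene carbons. Pd2-C4 stands at 2.34 Å at the saddle point, against 2.35 Å in the first minimum and 2.72 Å in the second minimum. Pd2-C6 is 2.10 Å at the saddle and 2.06 Å in the second minimum. At the transition state C6-C4 is 1.43 Å; it is 1.35 Å in the first minimum and 1.53 Å in the second minimum. Watch the phosphorus atoms as well. Pd2-P3 stands at 2.27 Å at the saddle, against 2.36 Å in the first minimum and 2.23 Å in the second minimum. Pd2-P5 measures 2.32 Å in the transition structure, against 2.26 Å in the first minimum and 2.37 Å in the second minimum. In the first minimum the angle C1-Pd2-C6 is 109°, at the transition state 90°. OrbMol v2 was fitted to ωB97M-V/def2-TZVPD, and a small network taught at that level on like steps corrected the electronic energies. The electronic energies hold no zero-point energy. Barriers are counted from the first minimum, in gas-phase electronic energy. The step passes over an activation barrier of 11.7 kcal/mol. A single initial conformer lies behind the barrier. For the barrier the guess came to 15.0 kcal/mol, 3.3 kcal/mol too high. The step ends 9.1 kcal/mol below its start. On end minus start the forecaster offered -15.0 kcal/mol, which is 5.9 kcal/mol too low.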